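Let me start with what the forecaster could see. It had the two drawn structures, the list of bonds that change, the level and the medium. It had no number from any calculation. I put myself in the same seat.

The reactant is `Cn1cccc1O`. It is a five-membered ring with one nitrogen, a methyl group on that nitrogen and a hydroxyl group on a ring carbon next to it. With labels the step reads `Cn1c(O)[cH:5][cH:8][cH:1]1>>CN1[C+](O)[CH:5]=[C-:8][CH2:1]1`. H8 sits on C8. C1 is the neighbour of C8 and is also bonded to the ring nitrogen. In the product, `CN1[CH2:1][C-:8]=[CH:5][C+]1O`, the former H8 sits on C1, which now carries two hydrogens. So C8-H8 breaks and C1-H8 forms. The drawn product puts a formal negative charge on C8 and a formal positive charge on the carbon that bears the hydroxyl group. The reacting atoms C1, C8 and H8 make a ring of three atoms. That is all the connectivity there is to it: one hydrogen, two adjacent carbons.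

Now the forecaster's reasoning. The forecaster reasoned that a shift of a hydrogen between neighbouring carbons in a closed-shell neutral molecule should be costly in itself. It thought the hydrogen would be only weakly held by both carbons on the way across. The forecaster argued that the product should lie high above the reactant, since the ring's cyclic stabilisation would be given up and charges would be separated. It expected the nitrogen and the oxygen to soften that cost by pushing electron density toward the cationic carbon. From both costs the forecaster expected a high barrier. The forecaster reasoned that a strongly uphill step should have a late transition state. It therefore expected the hydrogen to stand closer to C1 than to C8 at the saddle point.

I commit to that picture and turn to the calculation. Geometry comes before anything else. What does the path look like as a whole? The calculation says that the path runs in one stage. At the start the calculation gives C8-H8 at 1.09 Å at the reactant end of the path. At the saddle point it gives 1.27 Å for C1-H8 and 1.39 Å for C8-H8 at the transition state. The mode that carries the hydrogen across appears as a single imaginary frequency of 1140i cm-1.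

How far have the two bonds changed there? A convention is needed here: the charges are IAO charges and the bond orders are of Wiberg's kind, in the IAO basis, at B3LYP-D3(BJ)/def2-SVP. By that count, C1-H8 stands at 56% of its change in bond order at the transition state, and C8-H8 stands at 61% of its change in bond order. On the pair, C8-H8 and C1-H8 are about equally far along at the transition state. The calculation adds that the two forming and breaking bonds have made 58% of their change in bond order on average at the transition state.

What of the charges on the carbon that gives up the hydrogen? The calculation gives -0.20 e on C8 at the reactant end of the path. Then it gives -0.34 e on C8 at the transition state.

Now the energies. A second convention: energies are given in electronic energy at ωB97M-V/def2-TZVP//B3LYP-D3(BJ)/def2-SVP in the gas phase, unless something else is named, and a barrier is counted from the minimum at the reactant end of the path. How high is the climb? The calculation finds that on this one geometry the barrier in electronic energy above the minimum at the reactant end of the path in the gas phase comes to 70.7 kcal/mol at B3LYP-D3(BJ)/def2-SVP, 69.5 kcal/mol at M06-2X/def2-TZVP and 67.5 kcal/mol at ωB97M-V/def2-TZVP. And where does the path end? The calculation gives a reaction energy of 51.4 kcal/mol in electronic energy between the minima at the two ends of the path at ωB97M-V/def2-TZVP//B3LYP-D3(BJ)/def2-SVP in the gas phase.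

I go through the guesses one at a time. On the height of the climb: the blind forecast of 66.0 kcal/mol for the barrier in electronic energy above the minimum at the reactant end of the path at ωB97M-V/def2-TZVP//B3LYP-D3(BJ)/def2-SVP in the gas phase came out 1.5 kcal/mol too low, which counts as a hit. On the new bond to hydrogen: the blind forecast of 1.28 Å for C1-H8 at the transition state came out 0.01 Å too long, which counts as a hit. On the old bond to hydrogen: the forecast of 1.40 Å for C8-H8 came out 0.01 Å too long, which counts as a hit. On the place of the saddle point along the path: the blind forecast that the transition state would be late does not hold: this is a central transition state.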